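Two molecules stand on the board, and we read their groups before anything else: `O=C1C=CC(=O)[CH:5]=[C:2]1Cl.C[C:9](=[O:3])[O:4][OH:6]>>O=C1C=CC(=O)[C@@H:5]2[C@@:2]1(Cl)[O:6]2.C[C:9]([OH:3])=[O:4]`. The molecule on the left is a six-membered ring with two carbonyl groups and two ring double bonds. The reacting double bond is C2-C5. C2 carries the chlorine and has a carbonyl carbon as its neighbour in the ring, while C5 carries a hydrogen and has the other carbonyl carbon as its neighbour. In the second molecule, O6 carries H6 and is bonded to O4. O4 is bonded to C9, and C9 also carries a methyl group and the doubly bonded O3.

The step drawn here, read from left to right, is an epoxidation of an alkene by a peracid (the Prilezhaev reaction).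

Now we go through the drawn changes. C2-O6 and C5-O6 form, and C2-C5 drops to a single bond. O6-O4 and O6-H6 break, and H6-O3 forms. On the acid side, O4-C9 rises to a double bond and C9-O3 drops to a single bond. The product on the right carries a three-membered ring with one oxygen atom, fused to the six-membered ring.

The saddle point and the minima on both sides are optimised at B3LYP-D3(BJ)/def2-SVP, and every other level here is a single point on those optimised structures. Two questions are open. How high is this saddle point at each level? How far do the numbers differ from level to level?

What follows is electronic energy at B3LYP-D3(BJ)/def2-SVP in the gas phase wherever nothing else is named, with each barrier counted from the separated molecules. The calculation gives the step a 17.5 kcal/mol barrier in electronic energy above the separated molecules at B3LYP-D3(BJ)/def2-SVP in the gas phase. Across the whole step we have a -39.8 kcal/mol reaction energy in electronic energy between the separate, relaxed molecules of the two sides at B3LYP-D3(BJ)/def2-SVP in the gas phase.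

We stay with this functional and change only the basis set. The step now has a 20.7 kcal/mol barrier in electronic energy above the separated molecules at B3LYP-D3(BJ)/def2-TZVP//B3LYP-D3(BJ)/def2-SVP in the gas phase. Its two sides stand at a -37.0 kcal/mol reaction energy in electronic energy between the separate, relaxed molecules of the two sides at B3LYP-D3(BJ)/def2-TZVP//B3LYP-D3(BJ)/def2-SVP in the gas phase. In terms of the shift, going from B3LYP-D3(BJ)/def2-SVP to B3LYP-D3(BJ)/def2-TZVP//B3LYP-D3(BJ)/def2-SVP, in electronic energy in the gas phase, raises the barrier, counted from the separated molecules, by 3.2 kcal/mol.

Next on the board comes a different functional with a different basis set. Here the step has a 32.9 kcal/mol barrier in electronic energy above the separated molecules at M06-2X/6-31G(d)//B3LYP-D3(BJ)/def2-SVP in the gas phase. For the two sides we write down a -46.7 kcal/mol reaction energy in electronic energy between the separate, relaxed molecules of the two sides at M06-2X/6-31G(d)//B3LYP-D3(BJ)/def2-SVP in the gas phase. Against the starting level, going from B3LYP-D3(BJ)/def2-SVP to M06-2X/6-31G(d)//B3LYP-D3(BJ)/def2-SVP, in electronic energy in the gas phase, raises the barrier, counted from the separated molecules, by 15.4 kcal/mol.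

One more functional and basis set remain. The step carries a 28.3 kcal/mol barrier in electronic energy above the separated molecules at ωB97X-D/6-311+G(d,p)//B3LYP-D3(BJ)/def2-SVP in the gas phase. Its two sides come out at a -45.4 kcal/mol reaction energy in electronic energy between the separate, relaxed molecules of the two sides at ωB97X-D/6-311+G(d,p)//B3LYP-D3(BJ)/def2-SVP in the gas phase. As the final entry on the board, going from B3LYP-D3(BJ)/def2-SVP to ωB97X-D/6-311+G(d,p)//B3LYP-D3(BJ)/def2-SVP, in electronic energy in the gas phase, raises the barrier, counted from the separated molecules, by 10.8 kcal/mol.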